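`C[N:2](C)[C:7][CH2:4]F`

As drawn, the carbene carbon C7 carries a dimethylamino group through N2, and its other neighbour, C4, carries a fluorine atom and two hydrogen atoms, one of them named H4: `C[N:2](C)[C:7][CH2:4]F>>C[N:2](C)/[CH:7]=[CH:4]\F`. As drawn, from left to right, this step is a 1,2-shift of hydrogen in a singlet carbene. The drawing fixes the bookkeeping of the step. The bond H4-C7 forms and H4-C4 breaks, while C4-C7 rises to a double bond. In the product, C7 holds the dimethylamino group and the former H4, and C4 holds the fluorine atom and its remaining hydrogen. The structures, however, carry no energies, and three questions stay open. How high is the barrier to this transfer of H4? How much energy separates the carbene from its product? And how far do these two numbers differ from one level of theory to another?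

The saddle point and the minima on both sides were optimised at B3LYP-D3(BJ)/def2-SVP, and every other level discussed here is a single point on those geometries. For what follows, the level is B3LYP-D3(BJ)/def2-SVP in the gas phase and the energies are given in electronic energy, unless something else is named; a barrier is counted from the reactant at its lowest located minimum. At the geometry's own level, the calculation arrives at a barrier of 26.2 kcal/mol in electronic energy above the reactant at its lowest located minimum at B3LYP-D3(BJ)/def2-SVP in the gas phase. The two sides of the step are separated by a reaction energy in electronic energy between the separate, relaxed molecules of the two sides at B3LYP-D3(BJ)/def2-SVP in the gas phase that comes to -28.6 kcal/mol.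

The single points at the next level yield a barrier of 29.1 kcal/mol in electronic energy above the reactant at its lowest located minimum at B3LYP/6-31G(d)//B3LYP-D3(BJ)/def2-SVP in the gas phase. In electronic energy in the gas phase, the change from B3LYP-D3(BJ)/def2-SVP to B3LYP/6-31G(d)//B3LYP-D3(BJ)/def2-SVP raises the barrier, counted from the reactant at its lowest located minimum, by 2.9 kcal/mol. For the two sides of the step, the same level gives a reaction energy in electronic energy between the separate, relaxed molecules of the two sides at B3LYP/6-31G(d)//B3LYP-D3(BJ)/def2-SVP in the gas phase that comes to -27.0 kcal/mol.

The remaining single points give a barrier of 28.9 kcal/mol in electronic energy above the reactant at its lowest located minimum at M06-2X/6-31G(d)//B3LYP-D3(BJ)/def2-SVP in the gas phase. For the two sides, the calculation has a reaction energy in electronic energy between the separate, relaxed molecules of the two sides at M06-2X/6-31G(d)//B3LYP-D3(BJ)/def2-SVP in the gas phase that comes to -28.1 kcal/mol. Set against the geometry's own level, in electronic energy in the gas phase, the change from B3LYP-D3(BJ)/def2-SVP to M06-2X/6-31G(d)//B3LYP-D3(BJ)/def2-SVP raises the barrier, counted from the reactant at its lowest located minimum, by 2.7 kcal/mol.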